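Only the structures, the bonds that change, the level, the medium and the question lay before the forecaster; no number of the calculation did. The reaction as drawn is `C(C[N:5]1[C@@H](CCC1)C(OC[C@@H]1[C@@H](O)[C@@H](O)[C@@H](O1)n1c2c(cc(c(c2)Cl)Cl)nc1Br)=O)C[CH2:1][Br:9]>>c1c(Cl)c(cc2nc(n([C@H]3[C@@H]([C@@H]([C@@H](COC(=O)[C@@H]4CCC[N+:5]45[CH2:1]CCC5)O3)O)O)c21)Br)Cl.[Br-:9]`.

In kind, the step is a displacement of bromide by an amine of the same chain, which closes a ring.

What do the structures show? The reactant holds a saturated five-membered ring with an ester group on one of its carbons. That ring's nitrogen is N5, and it carries a chain of four carbons ending in C1, which bears Br9. Beyond the ester lies a sugar ring carrying a fused bicyclic base with three halogen atoms. N5-C1 forms and C1-Br9 breaks. The new ring has five members. In the product N5 bears a formal positive charge, and bromide is the anion.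

How high should the barrier be? The forecaster reasoned that the step would make a separated cation and anion in the gas phase, with nothing to ease the developing charges. It expected the pull between the emerging ammonium centre and the bromide to keep the barrier below the cost of full charge separation. The forecaster thought that the tether would force the attack at C1 somewhat below linear, at a small cost. It judged that the ester group would slightly weaken the nucleophile.

What should the two changing bonds look like at the saddle point? The forecaster pictured a late, strongly polar structure, with much of the charge on the departing bromine. It expected C1-Br9 to be greatly stretched. N5-C1 should be fairly short, held in by the late character and the ring tether.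

Now the calculation. The structures and energies were taken from the neural network potential OrbMol v2. Values are gas-phase electronic energy, measured from the minimum on the reactant side.

For this ring closure the computation finds a barrier that comes to 16.6 kcal/mol. The blind forecast of 25.0 kcal/mol for the barrier lies 8.4 kcal/mol over the calculated value. Next comes a reaction energy of -4.9 kcal/mol from the first minimum to the last, the products staying together as an ion pair. The barrier belongs to a single initial conformer.

How far have the two bonds changed at the saddle point? The Wiberg bond orders come from GFN2-xTB. The computed structure has a bond order of 0.28 for N5-C1 in the transition state and a bond order of 0.57 for C1-Br9. By these bond orders, the saddle point lies earlier than the forecaster pictured.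

What of the breaking bond in Ångström terms? The optimised reactant has a C1-Br9 separation of 1.97 Å at the reactant end, and the saddle point shows C1-Br9 at 2.49 Å in the transition structure. The guess of 2.55 Å for C1-Br9 is 0.06 Å longer than the calculated value.

The forming bond remains. The product has N5-C1 at 1.53 Å at the end of the path, and the saddle point has N5-C1 at 2.15 Å in the transition state. The forecast of 2.05 Å for N5-C1 is 0.10 Å shorter than the calculated value. The potential was built to copy ωB97M-V/def2-TZVPD.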